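`Cl/[CH:1]=[CH:4]/[CH:9]=[CH2:3].C[C:5]1=[CH:6]CCC1=O`

What does putting a methoxy group in place of the methyl group on C5 do to the barrier of this ring-forming addition and to its transition state?

The single change sits in the ring partner: the methyl member starts from `C[C:5]1=[CH:6]CCC1=O`, the methoxy member from `CO[C:5]1=[CH:6]CCC1=O`, and both meet the same diene, `[CH2:3]=[CH:9]/[CH:4]=[CH:1]/Cl`. In the ring partner, C5 and C6 are the two carbons of the double bond in a five-membered ring, and C5 is also joined to the carbonyl carbon. On the diene, C1 carries the chlorine and C3 is the methylene end. Two bonds form, C3-C6 and C1-C5, and the reacting atoms close a ring of six atoms, exo in both members. The varied group stands directly on C5, an atom that gains a new bond, and C6 next to it gains the other.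

Three things are open. How high is the barrier with each group? What happens at C1-C5, the bond at the substituted carbon? And what happens at C3-C6, the bond at the neighbouring carbon?

What follows is electronic energy at ωB97M-V/def2-TZVP on geometries from B3LYP-D3(BJ)/def2-SVP in the gas phase wherever nothing else is named, with each barrier counted from the separated molecules. In the calculation, going from the methyl member to the methoxy member lowers the barrier in electronic energy above the separated molecules at ωB97M-V/def2-TZVP//B3LYP-D3(BJ)/def2-SVP in the gas phase by 1.8 kcal/mol, from 22.3 kcal/mol to 20.5 kcal/mol.

Now the two transition states, one bond at a time. The group stands on C5. The bond to ask about next is C1-C5. In the optimised structures, C1-C5 at the transition state of the methyl member, 2.49 Å, is shorter than that bond at the transition state of the methoxy member, 2.75 Å. How far has this bond come? By bond order is meant the Wiberg bond order in the IAO basis, at B3LYP-D3(BJ)/def2-SVP. Computed that way, the share of its change in bond order that C1-C5 has made at the transition state of the methyl member, 25%, is larger than that at the transition state of the methoxy member, 15%.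

Then comes C3-C6, the bond at the carbon that carries a hydrogen. In length, C3-C6 at the transition state of the methyl member, 2.06 Å, is longer than that bond at the transition state of the methoxy member, 1.99 Å. As for its progress, the share of its change in bond order that C3-C6 has made at the transition state of the methyl member, 47%, and that at the transition state of the methoxy member, 51%, are about the same.

Which bond has come further within each member? At the transition state of the methyl member, C1-C5 is less advanced than C3-C6, and at the transition state of the methoxy member, C3-C6 is further along than C1-C5. Side by side within one structure, C3-C6 at the transition state of the methyl member, 2.06 Å, is shorter than C1-C5, 2.49 Å, and C1-C5 at the transition state of the methoxy member, 2.75 Å, is longer than C3-C6, 1.99 Å. Where on the path does the saddle point lie? The transition state is early in both members.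

Each step ends in a bicyclic product, `C[C@]12C(=O)CC[C@H]1CC=C[C@@H]2Cl` for the methyl member and `CO[C@]12C(=O)CC[C@H]1CC=C[C@@H]2Cl` for the methoxy member. The reaction energy in electronic energy between the separate, relaxed molecules of the two sides at ωB97M-V/def2-TZVP//B3LYP-D3(BJ)/def2-SVP in the gas phase for the methyl member, -38.1 kcal/mol, and that for the methoxy member, -38.7 kcal/mol, are about the same.

Does the C3-C6 distance at the transition state go along with the barrier in this pair?

In this pair the lower barrier in electronic energy above the separated molecules at ωB97M-V/def2-TZVP//B3LYP-D3(BJ)/def2-SVP in the gas phase goes with the shorter C3-C6 distance at the transition state.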